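Bonds to track in `C[Si](C)(C)C[c:1]1[n:8][s:3][c:9](=O)[o:6]1>>C[Si](C)(C)C[C:1]#[N+:8][S-:3].O=[C:9]=[O:6]`: C1-O6 and S3-C9 break, C1-N8 and C9-O6 change order, and no bond forms between atoms that were unbonded in the reactant.

As drawn, from left to right, this step is a loss of carbon dioxide from a 1,3,4-oxathiazol-2-one to a nitrile sulfide.

The reactant is one five-membered ring. Going round it, the atoms run C1, N8, S3, C9, O6 and back to C1. Written with localised bonds, C1-N8 is a double bond and C9-O6 a single bond. N8 and S3 are bonded to each other, and N8-S3 stands on neither list of changes. C9 is the ring's carbonyl carbon: it sits between S3 and O6 and has a double bond to an oxygen outside the ring. C1 carries the only substituent, a trimethylsilylmethyl group: a methylene carbon on C1, with a silicon atom on that carbon and three methyl groups on the silicon. No ring atom bears a hydrogen. The methylene carbon, the silicon and its three methyl groups are drawn the same on both sides of the arrow.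

Breaking C1-O6 and S3-C9 opens the ring in two places and splits it into two molecules. One holds C1, N8 and S3: C1-N8 is now a triple bond, N8 carries a formal plus charge, and S3 is a terminal sulfur with a formal minus charge. C1 keeps the methylene carbon. The other molecule is carbon dioxide, in which C9 has a double bond to O6 and a double bond to the former carbonyl oxygen.

Counted from the reactant at its lowest located minimum: electronic energies, gas phase, geometries from B3LYP-D3(BJ)/def2-SVP throughout.

30.2 kcal/mol at B3LYP/def2-SVP, 30.8 kcal/mol at B3LYP-D3(BJ)/def2-SVP: this step's barrier moves by +0.6 kcal/mol between the two.

Among the 170 steps of its class computed alike the median move is -0.2 kcal/mol; between -0.4 kcal/mol and -0.1 kcal/mol lie eight of ten: this step lies over the upper end of that span.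

The class's median move, -0.2 kcal/mol, is small: what counts on a next step of this class computed alike is the allowance: the barrier at B3LYP/def2-SVP with the median added came within 0.2 kcal/mol of the barrier at B3LYP-D3(BJ)/def2-SVP in eight of ten or more of these steps.

For this step the sum is 30.0 kcal/mol and the barrier at B3LYP-D3(BJ)/def2-SVP 30.8 kcal/mol: 0.8 kcal/mol apart, outside the allowance; without the median added the miss is 0.6 kcal/mol; this step is one of the 170 steps counted.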